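We stand at the reactant end of the path, looking at a four-membered ring that holds one sulfur atom and carries a furan ring as its substituent. Let us write the step on the board, left to right: `c1coc([C@@H:6]2[CH:7]=[CH:8][S:3]2)c1>>c1coc(/[CH:6]=[CH:7]/[CH:8]=[S:3])c1`. As drawn, from left to right, this step is a four-electron ring opening of a 2H-thiete.

We read the left side atom by atom. The small ring runs S3, C6, C7, C8 and back to S3. C6 bears the furan ring and one hydrogen, and it is drawn as a stereocentre. C7 and C8 share the one double bond of the small ring. S3 has two single bonds, one to C6 and one to C8. Neither side of the arrow carries a formal charge.

Now the right side. The small ring is gone, and an open chain runs from the furan ring through C6, C7 and C8 to S3 at its terminus. We go through the bonds by label. S3-C6 breaks. C8-C7 drops to a single bond. C7-C6 rises to a double bond. S3-C8 rises to a double bond. The furan ring is drawn alike on both sides, C6 is a stereocentre only on the left, and S3 on the right is the sulfur of a thioaldehyde.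

The drawing tells us which bonds must change; it leaves open how the change runs along the path and what it costs. To follow it we put our terms on the board. The level is B3LYP-D3(BJ)/def2-SVP in the gas phase, the energies are given in electronic energy and a barrier is counted from the minimum at the reactant end of the path, unless something else is named. Bond orders are Wiberg bond orders in the IAO basis.

The bond to watch is the one drawn as breaking, S3-C6. How long is S3-C6 at the middle of the stretch in which the bonds change, and what bond order does it keep there? 50% into the stretch of the path in which the bonds change, the electronic energy at B3LYP-D3(BJ)/def2-SVP in the gas phase stands at 11.2 kcal/mol above the minimum at the reactant end of the path; S3-C6 is 2.41 Å long (bond order 0.58).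

Where does the transition state lie? The transition state lies at 57% of the stretch of the path in which the bonds change. How high does it stand? The climb comes out as a barrier of 11.4 kcal/mol above the minimum at the reactant end of the path, in electronic energy at B3LYP-D3(BJ)/def2-SVP in the gas phase. Beside it, the calculation has a barrier of 19.9 kcal/mol above the minimum at the reactant end of the path, in electronic energy at ωB97M-V/def2-TZVP//B3LYP-D3(BJ)/def2-SVP in the gas phase. How far has the breaking bond changed at that saddle point? At the transition state the breaking bond stands at 50% of its change in bond order; under 40% counts as early and over 60% as late, so it is central; the per cent of the stretch measures something else, the place on the way. Along the path the bonds change in one stage.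

We turn to S3-C6 once more, near the close of the stretch, with the sulfur and C6 in view. 97% into the stretch of the path in which the bonds change, the electronic energy at B3LYP-D3(BJ)/def2-SVP in the gas phase stands at 3.8 kcal/mol above the minimum at the reactant end of the path; S3-C6 is 2.77 Å long (bond order 0.17). The point at 97% of that stretch is not the path's end: its energy stands 20.8 kcal/mol above the minimum at the product end of the path. For the step as drawn, the calculation gives a reaction energy of -17.0 kcal/mol between the minima at the two ends of the path, in electronic energy at B3LYP-D3(BJ)/def2-SVP in the gas phase. This step's reaction energy is better taken from ωB97M-V/def2-TZVP, which on the same geometries gives -8.1 kcal/mol.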